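`[N:6]1([CH2:2]CN(C[CH2:3]1)c1cc(ccc1C)C)[C:1]([C@H:4](S(=O)(=O)c1ncc(C(F)(F)F)cc1)C)=[O:5]`

C1-N6 is the part that moves. It ties the carbonyl carbon to a ring nitrogen in this molecule: `[N:6]1([CH2:2]CN(C[CH2:3]1)c1cc(ccc1C)C)[C:1]([C@H:4](S(=O)(=O)c1ncc(C(F)(F)F)cc1)C)=[O:5]`. What happens here is a turn around the bond from carbon to nitrogen of a tertiary amide. I read the neighbours first. N6 carries the ring methylenes C2 and C3. C1 carries O5 and C4. C4 bears a methyl group and a sulfonyl group, and that sulfur leads on to a pyridine ring with a trifluoromethyl group. The far ring nitrogen holds a phenyl ring with two methyl groups. Geometries and energies are those of a neural network potential, OrbMol v2.

The forecaster was given the structures, the kind of step and a remark on the starting form, and no number. It took the barrier as the cost of breaking the donation from the lone pair on N6 into the carbonyl, with the nitrogen pyramidalising and the axis stretching toward a single bond at the transition state. It treated C2 and C3 as almost identical and gave the distant aryl-bearing nitrogen no direct role. The sulfonyl group on C4 looked set to make the carbonyl a better acceptor and lift the barrier a little, while the branching at C4 crowded the neighbouring methylene, and twisting relieved that crowding, which it judged the winner by a little. With nothing around the gas-phase molecule to stabilise the polar planar form, it settled on a fairly modest barrier. It saw the end form as a swap of almost equivalent methylenes, mistook it for a formal diastereomer through C4 (it is the same compound, at most in another conformation), and set it only a touch above the start.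

Now the calculation. I follow the atoms first. Who sits beside O5? The side of O5 is held by C3 before the turn and by C2 after the turn. I track the angles. Before the turn the torsion O5-C1-N6-C3 is about -5°, at the saddle point 66°, after the turn about 175°. The torsion angle O5-C1-N6-C2 is about -175° before the turn, -64° at the saddle point and about 0° after the turn. At the transition state both groups on N6 lean toward O5, one on each face of the carbonyl plane. Then I measure the axis. C1-N6 runs from 1.35 Å through 1.42 Å at the saddle to 1.35 Å. For the axis at the transition state the guess came to 1.45 Å, 0.03 Å too long. I keep reading. The angle sum at N6 goes from 360° before the turn to about 340° at the saddle point and to 360° after the turn. At the saddle point C1-O5 comes to 1.20 Å; it is 1.22 Å before the turn and 1.22 Å after the turn. C1-C4 stays at 1.53 Å throughout. That ends the geometry. Now the cost. Barriers start from the starting minimum, as gas-phase electronic energy. The climb ends at a saddle point 22.6 kcal/mol above the start. The path started from one starting conformer. Now the verdict on the forecast. The guess for the barrier, 15.0 kcal/mol, ended up 7.6 kcal/mol too low. What about the end form? Counted from the start, the final form is 1.4 kcal/mol higher. I also read off a return barrier of 21.2 kcal/mol. The guess for the end minus the start, 0.3 kcal/mol, came out 1.1 kcal/mol too low. I note where these figures come from. OrbMol v2 imitates ωB97M-V with def2-TZVPD. One route stays on my list. Just one of the two paths over the top was followed.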